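`C=CC[N:7]=[N+:6]=[N-:8].COC(=O)OC[C:2]#[CH:3]>>C=CC[n:7]1[n:6][n:8][cH:3][c:2]1COC(=O)OC`

`C[N:7]=[N+:6]=[N-:8].COC(=O)OC[C:2]#[CH:3]>>COC(=O)OC[c:2]1[n:7](C)[n:6][n:8][cH:3]1`

The two reactions drawn here belong to one class: read from left to right, each is a 1,3-dipolar cycloaddition of an azide to an alkyne.

What stays the same in the allyl member and the methyl member is the alkyne, propargyl methyl carbonate: a terminal triple bond C2-C3, with hydrogen on C3 and on C2 a methylene group joined through oxygen to a methyl carbonate group. Also the same is the azide unit, a chain of three nitrogen atoms, N7, N6 and N8, drawn with a formal positive charge on the central N6 and a formal negative charge on the terminal N8. In both reactions two bonds form, N7-C2 and N8-C3, and no bond breaks as drawn. C2 and C3 stay bonded to each other, and N6 stays bonded to N7 and N8. The one group that is changed stands on N7, an atom of the new bond N7-C2: the allyl member carries an allyl group there, a three-carbon chain joined through its methylene end and ending in a carbon-carbon double bond, and the methyl member carries a methyl group. That double bond takes no part in the reaction as drawn. Each product is a neutral triazole with a five-membered ring of three nitrogen atoms and two carbon atoms. The ring runs N7, N6, N8, C3, C2, so the methylene group on C2 stands next to the group on N7, and C3 keeps its hydrogen.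

Each structure is the one optimised at B3LYP-D3(BJ)/def2-SVP, whatever the level of its energy; electronic energy and the gas phase hold for every barrier here; the two barriers have one kind of zero: the separated molecules; two barriers that lie 1.0 kcal/mol or less apart count as too close to call.

At B3LYP-D3(BJ)/def2-SVP the barrier is 8.3 kcal/mol for the allyl member and 12.5 kcal/mol for the methyl member, a gap of 4.2 kcal/mol with the allyl member as the lower.

The barriers at ωB97M-V/def2-TZVP are 16.2 kcal/mol for the allyl member and 18.1 kcal/mol for the methyl member; the allyl member's is the lower by 1.9 kcal/mol.

Going from B3LYP-D3(BJ)/def2-SVP to ωB97M-V/def2-TZVP, the barrier of the allyl member moves by +7.9 kcal/mol, that of the methyl member by +5.6 kcal/mol; the methyl member's barrier less the allyl member's makes a gap of +4.2 kcal/mol before the change and of +1.9 kcal/mol after, a move of 2.3 kcal/mol.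

With 420 pairs of 327 reactions of this class counted, a gap moves by 0.4 kcal/mol in the median where a barrier moves by 6.0 kcal/mol (sizes alone), and by 0.7 kcal/mol or less in eight pairs of ten; the order that is called at B3LYP-D3(BJ)/def2-SVP, in 226 pairs, stands at ωB97M-V/def2-TZVP in 192, is turned round in 1 and is too close to call in 33; this pair is among those counted.

As for a further pair of this class, the estimate of the gap at ωB97M-V/def2-TZVP is the gap at B3LYP-D3(BJ)/def2-SVP, to within 0.7 kcal/mol in eight cases of ten; against a gap's 0.4 kcal/mol, a barrier's own median move is 6.0 kcal/mol: twice as much or more; these numbers leave aside how near either level comes to the truth.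

For this pair the gap's move is 2.3 kcal/mol: beyond the 0.7 kcal/mol of eight in ten; the allyl member has the lower barrier at B3LYP-D3(BJ)/def2-SVP and at ωB97M-V/def2-TZVP alike: the order holds.

How often such an estimate holds was counted on some computed cases of the class; for further cases it may hold less often.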